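`C/[CH:5]=[N:2]\[CH:9](N)[CH:3]=O`

C3-C5 forms and C9-C3 breaks in the reaction `C/[CH:5]=[N:2]\[CH:9](N)[CH:3]=O>>C[CH:5](/[N:2]=[CH:9]\N)[CH:3]=O`. The steps of its class are taken from two public data sets and computed anew: those in which the same pattern of bonds between the same elements forms, breaks and changes in order. The reactant, `C/[CH:5]=[N:2]\[CH:9](N)[CH:3]=O`, holds an imine, an aldehyde group and an amino group in one small molecule. C5 is the imine carbon: it bears a methyl group and one hydrogen and is doubly bonded to N2. N2 carries no hydrogen, and its single bond leads to C9. C9 is a saturated carbon with four different neighbours: N2, an amino group, one hydrogen and C3. C3 is the carbon of the aldehyde group, with its own hydrogen and a double bond to oxygen. C5 and C9 are both bonded to N2, which stands between them, and the aldehyde group hangs on C9 alone. The step carries the aldehyde group from C9 to C5 across N2. It is an intramolecular step, with one molecule on each side of the arrow, and the bonds that change all lie among these four atoms. C3 keeps its hydrogen and its oxygen. C5-N2 drops to a single bond, and C9-N2 rises to a double bond. At the saddle point the reacting atoms C3, C5, N2 and C9 form a ring of four atoms. In the product, `C[CH:5]([CH:3]=O)/[N:2]=[CH:9]\N`, C5 is a saturated carbon bearing the methyl group, one hydrogen, the aldehyde group and N2. C9 now bears the amino group and one hydrogen beside its double bond to N2, as the central carbon of an amidine. Both barriers are electronic energies in the gas phase, counted from the minimum at the reactant end of the path, on geometries from B3LYP-D3(BJ)/def2-SVP. Between M06-2X/def2-TZVP and ωB97M-V/def2-TZVP this step's barrier moves by +3.2 kcal/mol: from 59.0 kcal/mol to 62.2 kcal/mol. That move has a median of +0.7 kcal/mol in its class (135 steps computed alike) and runs from -1.7 kcal/mol to +2.5 kcal/mol in eight of ten: this step lies over the upper end of that span. For a next step of this class computed alike: add the class's median to the barrier at M06-2X/def2-TZVP and allow for 2.4 kcal/mol: in eight of ten or more of these steps the sum lay that near the barrier at ωB97M-V/def2-TZVP. On this step itself 59.0 kcal/mol with the median added gives 59.7 kcal/mol, 2.5 kcal/mol from the 62.2 kcal/mol at ωB97M-V/def2-TZVP: outside that allowance; without the median added the miss is 3.2 kcal/mol; this step is one of the 135 steps counted.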